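What the forecaster could see were the structures, the bonds that change, the level and the medium; what it could not see was any number of the calculation. The reaction as drawn is `COc1ccc([C:6](=[O:9])[Si:1](C)(C)C)cc1>>COc1ccc([C:6][O:9][Si:1](C)(C)C)cc1`. As drawn, from left to right, this step is a 1,2-shift of silicon from carbon to oxygen in an acylsilane. In the reactant, C6 carries the para-methoxyphenyl ring, a double bond to O9 and the trimethylsilyl silicon Si1. Si1-C6 breaks and Si1-O9 forms in the same step, and C6-O9 drops to a single bond. That leaves C6 in the product with two bonds, one to the ring and one to O9. The ring keeps its methoxy group in the para position on both sides of the arrow, and the three methyl groups stay on Si1.

From these structures the forecaster reasoned that the affinity of silicon for oxygen and the weakness of the carbon-silicon bond would drive the shift. It reasoned that the divalent carbon left in the product should still make the step uphill overall. It expected the ring and the oxygen on C6 to donate into the empty orbital at C6. It thought that this donation would ease the uphill cost and temper the barrier. The forecaster pictured silicon bridging C6 and O9 at the transition state. It thought that silicon should tolerate such a pentacoordinate-like centre well. The forecaster reasoned that an uphill step should leave Si1-C6 stretched beyond its normal length there. It expected Si1-O9 to approach its single-bond value at that point without reaching it. From this balance the forecaster inferred one estimate for the barrier and one for each of the two lengths, and it concluded that the transition state would be late.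

The height of the climb is the opening question for the calculation. For the energies, the level is M06-2X/def2-TZVP//B3LYP-D3(BJ)/def2-SVP in the gas phase and the energies are given in free energy (low modes after Grimme, 1 M), unless something else is named; a barrier is counted from the minimum at the reactant end of the path. The calculation gives a barrier in free energy (low modes after Grimme, 1 M) above the minimum at the reactant end of the path at M06-2X/def2-TZVP//B3LYP-D3(BJ)/def2-SVP in the gas phase that comes to 27.1 kcal/mol. The blind forecast of 28.0 kcal/mol for the barrier in free energy (low modes after Grimme, 1 M) above the minimum at the reactant end of the path at M06-2X/def2-TZVP//B3LYP-D3(BJ)/def2-SVP in the gas phase was 0.9 kcal/mol too high, which counts as a hit. The same path carries a 19.8 kcal/mol reaction energy in free energy (low modes after Grimme, 1 M) between the minima at the two ends of the path at M06-2X/def2-TZVP//B3LYP-D3(BJ)/def2-SVP in the gas phase.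

Now the geometry of the silicon-oxygen contact. The optimised structure has Si1-O9 at 1.86 Å at the transition state, and the path ends with Si1-O9 at 1.74 Å at the product end of the path. The blind forecast of 1.85 Å for Si1-O9 at the transition state was 0.01 Å too short, which counts as a hit. The breaking bond starts with Si1-C6 at 1.95 Å at the reactant end of the path and then has Si1-C6 at 2.03 Å at the transition state. The forecast of 2.35 Å for Si1-C6 was 0.32 Å too long.

For bonding and charge, the bond orders are of Wiberg's kind, in the IAO basis and the charges are IAO charges, at B3LYP-D3(BJ)/def2-SVP. Silicon goes from Si1 with a charge of 1.03 e at the reactant end of the path to Si1 with a charge of 1.23 e at the transition state. The carbon goes from C6 with a charge of 0.11 e at the reactant end of the path to C6 with a charge of 0.01 e at the transition state. The oxygen goes from O9 with a charge of -0.41 e at the reactant end of the path to O9 with a charge of -0.48 e at the transition state.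

The next question concerns how far each bond has come. The optimised structure carries a bond order of 0.42 for Si1-O9, a bond order of 0.49 for Si1-C6 and a bond order of 1.52 for C6-O9. Si1-O9 has made 59% of its change in bond order, and Si1-C6 has made 43% of its change in bond order. The two forming and breaking bonds have made 51% of their change in bond order on average. The pair of bonds also gives a synchronicity of 0.84 at the transition state. Along the path the bonds change in one stage. That leaves the position of the transition state on the path. The blind forecast that the transition state would be late does not hold: the transition state is central.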